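`COC(=O)[C@@:6]12C[C@@H](C3CC3)[C@@H:8]([CH:7]=[CH:4]1)[O:1][C:3]2=O`

Study notes on this bicyclic lactone. C6 carries the ester group and is also bonded to the lactone carbonyl carbon C3, the alkene carbon C4 and a ring methylene. C8 carries the lactone oxygen O1 and the alkene carbon C7, and its other carbon neighbour is the ring carbon bearing the cyclopropyl group. O1 and C3 make up the lactone bridge between C8 and C6.

As drawn: `COC(=O)[C@@:6]12C[C@@H](C3CC3)[C@@H:8]([CH:7]=[CH:4]1)[O:1][C:3]2=O>>COC(=O)[C:6]1=[CH:4][CH:7]=[CH:8][C@H](C2CC2)C1.O=[C:3]=[O:1]`.

As drawn, from left to right, this step is a retro-Diels-Alder loss of carbon dioxide from the bicyclic adduct of a 2-pyrone and an alkene.

Two bonds break, C6-C3 and C8-O1. Going by the drawn structures, C6-C4 rises to a double bond, C7-C8 rises to a double bond and C4-C7 drops to a single bond, while O1-C3 rises to a double bond in carbon dioxide. The carbon ring left behind has six atoms.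

From the structures one would expect a single cyclic reorganization of six electrons with no stable intermediate, so the path should run in one stage through one transition state. The forecaster reasoned that stretching C8-O1 would develop positive character at C8 that the alkene could delocalize. It thought that the carbonyl on C3 would help the oxygen end. It argued that C6-C3 would resist more as a carbon-carbon bond. The forecaster concluded that C8-O1 would run ahead of C6-C3. It reasoned that the new bonds of carbon dioxide would balance the cost of the two sigma bonds, so the transition state should be central. The forecaster reasoned that such a loss of carbon dioxide would need strong heating, and that this would fix the size of the barrier.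

Now the path itself. What follows is electronic energy at B3LYP-D3(BJ)/def2-SVP in the gas phase wherever nothing else is named, with each barrier counted from the minimum at the reactant end of the path. Bond orders are Wiberg bond orders in the IAO basis.

Take C6-C3 and C8-O1 on the climb. 3% into the stretch of the path in which the bonds change, the electronic energy at B3LYP-D3(BJ)/def2-SVP in the gas phase stands at 7.5 kcal/mol above the minimum at the reactant end of the path; C6-C3 is 1.55 Å long (bond order 0.88), C8-O1 is 1.62 Å long (0.80).

Where does the transition state lie? The transition state lies at 50% of the stretch of the path in which the bonds change. The blind forecast that the transition state would be central holds: judged by how far the bond changes have come, the transition state is central.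

The transition state carries a barrier of 28.7 kcal/mol in electronic energy above the minimum at the reactant end of the path at B3LYP-D3(BJ)/def2-SVP in the gas phase. Beside it stands a barrier of 35.7 kcal/mol in electronic energy above the minimum at the reactant end of the path at ωB97M-V/def2-TZVP//B3LYP-D3(BJ)/def2-SVP in the gas phase. On the size of the climb, the blind forecast of 32.0 kcal/mol for the barrier in electronic energy above the minimum at the reactant end of the path at B3LYP-D3(BJ)/def2-SVP in the gas phase was 3.3 kcal/mol too high.

Do C6-C3 and C8-O1 change together or one after the other? The blind forecast that C8-O1 would change before C6-C3 along the path holds: along the path C8-O1 changes before C6-C3.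

At which point does each of them reach the midpoint of its change? C8-O1 reaches half of its change at 39% of the stretch of the path in which the bonds change; C6-C3 reaches half of its change at 57% of that stretch. At the transition state, C6-C3 is less advanced than C8-O1.

The blind forecast that the path would run in one stage holds: the path has a single stage.

Now C6-C3 and C8-O1 once more, on the far side of the transition state. 99% into the stretch of the path in which the bonds change, the electronic energy at B3LYP-D3(BJ)/def2-SVP in the gas phase stands at 7.2 kcal/mol above the minimum at the reactant end of the path; C6-C3 is 2.42 Å long (bond order 0.07), C8-O1 is 2.43 Å long (0.03).

The point at 99% of that stretch is not the path's end: its energy stands 22.0 kcal/mol above the minimum at the product end of the path.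

The calculation gives a reaction energy in electronic energy between the minima at the two ends of the path at B3LYP-D3(BJ)/def2-SVP in the gas phase that comes to -14.8 kcal/mol.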